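Groups on the reacting atoms, straight off the drawing of `COC(=O)C[C:5]#[N+:8][N-:4][C:3](C)=[CH2:2]>>COC(=O)C[C:5]1=[N:8][N:4]=[C:3](C)[CH2:2]1`: C5 carries a methylene that leads on to a methyl ester, attached through the ester's carbonyl carbon, and C3 carries a methyl group beside C2, a terminal methylene carbon. As drawn, from left to right, this step is a 1,5-electrocyclisation of an N-vinyl nitrile imine. The reactant, `[CH2:2]=[C:3](C)[N-:4][N+:8]#[C:5]CC(=O)OC`, is an open chain with C5, N8, N4, C3 and C2 in a row. C5 is triply bonded to N8, N8 has the formal plus charge and N4 has the formal minus charge. N4 is singly bonded to C3, and C3 is doubly bonded to C2. The product, `COC(=O)C[C:5]1=[N:8][N:4]=[C:3](C)[CH2:2]1`, has no formal charges and holds a five-membered ring of those same atoms: three carbons and two nitrogens. C5-C2 is the one bond that forms, and it joins the two ends of the chain. No pair of atoms loses its bond altogether. C5-N8 is drawn triple on the left and double on the right. C3-C2 drops to a single bond. N4-C3 rises to a double bond. C2 ends up as a ring methylene between C3 and C5, and neither ring nitrogen has a hydrogen. Reaction energies are differences between the reactant and the product, each at its lowest located minimum; electronic energies in the gas phase are used throughout; both levels are run on one set of geometries, from B3LYP-D3(BJ)/def2-SVP. At B3LYP-D3(BJ)/def2-SVP this step's reaction energy is -42.4 kcal/mol; at ωB97M-V/def2-TZVP it is -54.4 kcal/mol: a shift of -12.0 kcal/mol. In this class, with 133 steps counted, shifts run from -12.4 kcal/mol to -10.3 kcal/mol in eight cases of ten, with a median of -11.2 kcal/mol; this step, one of those counted, lies inside that span. With a further step of this class in hand, the reaction energy at ωB97M-V/def2-TZVP is estimated as the one at B3LYP-D3(BJ)/def2-SVP less 11.2 kcal/mol, with a margin of 1.2 kcal/mol (how far the span above reaches from its median); that margin is on the change of level alone. Worked on this step, -42.4 kcal/mol less 11.2 kcal/mol makes -53.6 kcal/mol, against -54.4 kcal/mol at ωB97M-V/def2-TZVP; the difference, 0.8 kcal/mol, is inside the margin.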